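Let us start with what the drawing tells us. The hydrogen member is `[n:8]1[c:9]([OH:5])[cH:4][cH:2][nH:1]1` and the methyl member is `C[O:5][c:9]1[n:8][nH:1][cH:2][cH:4]1`. In each we have a five-membered ring holding two adjacent nitrogens, N8 and N1, and the ring carbon C9 next to N8 carries the oxygen O5. The one thing we change is the group on O5, a hydrogen or a methyl group. That group sits directly on an atom that trades one bond for another. Going to the product, `[N:8]([OH:5])=[C:9]=[CH:4][CH:2]=[NH:1]` for the hydrogen member, O5-N8 forms, O5-C9 breaks and N8-N1 breaks, so the oxygen moves over to its neighbour and the ring opens to a chain.

What would we guess from the structures alone? The forecaster pictured a bridged arrangement in which O5 would hold on to C9 and N8 at once. It reasoned that the oxygen would lend a lone pair to N8 and should take on positive character. The forecaster argued that a methyl group should stabilise such a charge better than a hydrogen would. It also thought that the hydroxyl hydrogen could lean toward the lone pair of N8 and would stabilise the reactant minimum of that member. The forecaster expected both effects to point the same way and the difference to be modest.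

Now we need energies, and here is our convention: barriers are counted from the minimum at the reactant end of the path; unless something else is named they are given in electronic energy, in the gas phase, at ωB97M-V/def2-TZVP//B3LYP-D3(BJ)/def2-SVP. On the direction, the blind forecast that the methyl member would have the lower barrier holds: the barrier in electronic energy above the minimum at the reactant end of the path at ωB97M-V/def2-TZVP//B3LYP-D3(BJ)/def2-SVP in the gas phase for the hydrogen member, 111.8 kcal/mol, is higher than that for the methyl member, 104.0 kcal/mol. From one member to the other, the calculation gives that the barrier in electronic energy above the minimum at the reactant end of the path at ωB97M-V/def2-TZVP//B3LYP-D3(BJ)/def2-SVP in the gas phase of the methyl member lies 7.8 kcal/mol below that of the hydrogen member. On the size, the blind forecast of 2.0 kcal/mol for the gap by which the methyl member would lie below the other, both barriers taken in electronic energy above the minimum at the reactant end of the path at ωB97M-V/def2-TZVP//B3LYP-D3(BJ)/def2-SVP in the gas phase, came out 5.8 kcal/mol too small.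

Next we look at each transition state, where the reacting atoms form a ring of six atoms. A word on definitions: charges are IAO charges and bond orders are Wiberg bond orders in the IAO basis, at B3LYP-D3(BJ)/def2-SVP. The changed group sits on O5, and we ask about its two bonds to begin with. The calculation finds that at the transition state of the hydrogen member, O5-C9 is less advanced than O5-N8, and O5-N8 is further along than O5-C9 at the transition state of the methyl member. Then the ring-opening bond: N8-N1 is further along than O5-N8 at the transition state of the hydrogen member, and at the transition state of the methyl member, N8-N1 is further along than O5-N8. On the position along the path, the transition state is late in both members. Across a whole list of descriptors, the two members are about the same in the mean share of their change in bond order that the three forming and breaking bonds have made, the charge on C9, the charge on N1, the charge on N8 and the synchronicity, all at the transition state. What about the oxygen itself? The calculation gives that the charge on O5 at the transition state of the hydrogen member, -0.30 e, is more negative than that at the transition state of the methyl member, -0.17 e. As for where the step ends, the reaction energy in electronic energy between the minima at the two ends of the path at ωB97M-V/def2-TZVP//B3LYP-D3(BJ)/def2-SVP in the gas phase for the methyl member, 66.4 kcal/mol, is lower than that for the hydrogen member, 69.7 kcal/mol.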